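Question: from the structures alone, how high is the barrier for inserting the alkene `C=CC` into the central carbon-carbon bond of `[H]/N=C/C=O`, and what does the transition state look like?

The forecaster could see the drawn structures, the list of bonds that change, the level of theory and the medium. No number of the calculation was in view. The labelled reaction is `[H]/N=[CH:2]/[CH:4]=O.C[CH:9]=[CH2:3]>>[H]/N=[CH:2]/[CH2:3][C@@H:9](C)[CH:4]=O`. In the reactants, C2 is the imine carbon and C4 the aldehyde carbon, bonded to each other, while C3 is the methylene end of the alkene and C9 is the alkene carbon that carries the methyl group. Between reactants and product, C9-C4 forms, C3-C2 forms and C4-C2 breaks. The double bond C9-C3 drops to a single bond. The four reacting atoms make a ring of four at the transition state, and the product `[H]/N=C/C[C@@H](C)C=O` is a single molecule.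

The forecaster reasoned that a four-centre exchange of one sigma bond and one pi bond for two new sigma bonds is disfavoured by orbital symmetry. It reasoned that the imine and carbonyl groups beside the breaking bond could stabilise whatever radical or charge character builds up on C2 and C4, and that the methyl group could do the same for positive character on C9. The forecaster judged that this help would count for little against the penalty of the four-centre geometry, so it expected a very high barrier.

For the geometry, the forecaster mistook the imine carbon for the stronger electrophile, which is in fact the aldehyde carbon, and reasoned that C3 would be the more nucleophilic alkene carbon. It also thought that the methyl group on C9 would hamper the approach of that carbon to C4. The forecaster therefore expected C3-C2 to be the more advanced and the shorter of the two new bonds at the transition state, with C9-C4 the longer one. It pictured the new bonds and the old bond each at about the middle of their change, so it guessed a central transition state.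

Now the calculation, geometry before energies. The saddle point shows 1.73 Å for C9-C4 and 2.11 Å for C3-C2 and 1.79 Å for C4-C2 at the transition state. For what follows on the bonds, bond orders are Wiberg bond orders in the IAO basis and charges are IAO charges, at B3LYP-D3(BJ)/def2-SVP on the data set's geometries. On how far the two new bonds have come: C9-C4 has made 65% of its change in bond order at the transition state, and C3-C2 has made 31% of its change in bond order. The guess that C3-C2 would be the more advanced and the shorter of the two did not hold. For the breaking bond, C4-C2 has made 42% of its change in bond order. Over the set, on average the three forming and breaking bonds stand at 46% of their change in bond order. The former double bond is found with a bond order of 1.19 for C9-C3.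

The question of height needs a convention: unless something else is named, an energy here is an electronic energy at B3LYP-D3/TZVP in the gas phase, and a barrier is counted from the separate reactants, each as the data set optimised it on its own. The energies are the RGD1 data set's own, at B3LYP-D3/TZVP; the set assigned the saddle point to this reaction with a trained classifier and reports no path followed from it at a DFT level; bond orders and charges are ours, at B3LYP-D3(BJ)/def2-SVP on the data set's geometries. The calculation gives a barrier of 58.0 kcal/mol in electronic energy at B3LYP-D3/TZVP in the gas phase (above the separate reactants, each as the data set optimised it on its own). Across the whole step it gives a reaction energy of -26.7 kcal/mol in electronic energy at B3LYP-D3/TZVP in the gas phase (between the molecules of the two sides, each as the data set optimised it on its own). For the way back it gives a reverse barrier of 84.7 kcal/mol in electronic energy at B3LYP-D3/TZVP in the gas phase (above the product as the data set optimised it on its own).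

The verdicts, item by item. On the height: the blind forecast of 62.0 kcal/mol for the barrier in electronic energy at B3LYP-D3/TZVP in the gas phase (above the separate reactants, each as the data set optimised it on its own) came out 4.0 kcal/mol too high. On the bond to the aldehyde carbon: the blind forecast of 2.35 Å for C9-C4 at the transition state came out 0.62 Å too long. On the bond to the imine carbon: the forecast of 2.15 Å for C3-C2 came out 0.04 Å too long, which counts as a hit. On where the saddle point stands between the two sides: the blind forecast that the transition state would be central holds: this is a central transition state.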